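Which bonds have to be made and broken in `C[Si](C)(C)C/[C:6](=[N:2]\C)[N:7]=[N+:1]=[N-:5]>>C[Si](C)(C)C[c:6]1[n:2](C)[n:5][n:1][n:7]1`? N2-N5 is the one bond to be made, and no bond has to be broken outright. As drawn, from left to right, this step is an azide-tetrazole ring closure.

What can be established from the drawing alone? On the left stands an open chain. C6 carries a methylene group that leads to a silicon atom with three methyl groups, and it also carries a double bond to N2 and a single bond to N7. N2 carries a methyl group of its own. From N7 runs the azide chain N7, N1, N5, with double bonds drawn along it, the formal plus charge on N1 and the formal minus charge on N5.

On the right stands a ring. The product holds a five-membered ring of one carbon and four nitrogens. Read round it, the atoms are C6, N2, N5, N1, N7, so the end of the azide chain has closed on the nitrogen that carries the methyl group. Both sides hold the same atoms, so one molecule is reorganising its own bonds. The methyl group on N2 and the silicon group on C6 stay where they are.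

The new bond is also only part of the account. Bond orders are Wiberg bond orders in the IAO basis. In the calculation, C6-N7 gains in bond order, while N2-C6 and N1-N5 lose in it.

What has to be known now lies beyond the drawing. Does the path run in a single stretch, or does it pass through a stop? Where on it does the transition state lie? How high is that barrier? And how does the energy of the ring compare with that of the chain?

Each of these questions calls for an energy, and for energies, barriers are counted from the minimum at the reactant end of the path; unless something else is named they are given in electronic energy, in the gas phase, at B3LYP-D3(BJ)/def2-SVP. What shape has the path as a whole? The path runs in one stage.

The atoms to look at on the climb are N2 and N5, the pair that has to end up bonded. 24% into the stretch of the path in which the bonds change, the electronic energy at B3LYP-D3(BJ)/def2-SVP in the gas phase stands at 12.8 kcal/mol above the minimum at the reactant end of the path; N2-N5 is 2.28 Å long (bond order 0.24).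

Where, then, is the top of the climb? The transition state comes at 32% of the stretch of the path in which the bonds change. Judged by how far the bond changes have come, the transition state is early.

How high is that top? A sceptic wants this number from two levels, set side by side. The calculation gives a barrier of 13.1 kcal/mol in electronic energy above the minimum at the reactant end of the path at B3LYP-D3(BJ)/def2-SVP in the gas phase. Beside it stands a barrier of 13.6 kcal/mol in electronic energy above the minimum at the reactant end of the path at ωB97M-V/def2-TZVP//B3LYP-D3(BJ)/def2-SVP in the gas phase.

Now the far side of the transition state comes into view, and the same pair of atoms is the thing to check again. What do N2 and N5 look like there? 51% into the stretch of the path in which the bonds change, the electronic energy at B3LYP-D3(BJ)/def2-SVP in the gas phase stands at 11.5 kcal/mol above the minimum at the reactant end of the path; N2-N5 is 1.98 Å long (bond order 0.52). At 51% of that stretch the path is not yet at its end: the energy there lies 28.1 kcal/mol above the minimum at the product end of the path. The step as a whole has a reaction energy in electronic energy between the minima at the two ends of the path at B3LYP-D3(BJ)/def2-SVP in the gas phase that comes to -16.6 kcal/mol.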